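`CC[N+:2](=[CH2:4])[O-:9].C[C:1]#[CH:7]`

Which bonds have to be made, and which broken, between C4, C1, O9 and C7 in `CC[N+:2](=[CH2:4])[O-:9].C[C:1]#[CH:7]>>CC[N:2]1[CH2:4][C:1](C)=[CH:7][O:9]1`?

As drawn, from left to right, this step is a 1,3-dipolar cycloaddition of a nitrone to an alkyne.

Two bonds have to be made: C4-C1 and O9-C7. None breaks outright. C4-N2, the double bond of the nitrone, drops to a single bond. C1-C7, the triple bond of propyne, drops to a double bond. Now look at the left side of the drawing. The nitrone has a methylene end at C4. N2 carries an ethyl group and the formal positive charge, and O9 carries the formal negative charge. Propyne is a terminal alkyne: C1 bears the methyl group and C7 bears one hydrogen. On the right stands one neutral molecule, built on a five-membered ring of N2, C4, C1, C7 and O9. The formal charges of the nitrone are gone from the drawing.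

Each reaction energy is taken between the separate, relaxed molecules of the two sides; the geometries come from B3LYP-D3(BJ)/def2-SVP and stay the same at both levels; all energies are electronic energies in the gas phase.

For this step the calculation gives a reaction energy of -47.8 kcal/mol at B3LYP-D3(BJ)/def2-SVP and of -40.6 kcal/mol at B3LYP-D3(BJ)/def2-TZVP, a shift of +7.2 kcal/mol.

For this class (416 counted steps), the median shift is +7.6 kcal/mol and eight of ten fall between +6.4 kcal/mol and +8.9 kcal/mol; this step, one of those counted, lies inside that span.

On a further step of the class, the estimate of the reaction energy at B3LYP-D3(BJ)/def2-TZVP is the value at B3LYP-D3(BJ)/def2-SVP plus 7.6 kcal/mol, with a margin of 1.3 kcal/mol, as far as that span reaches from the median; the margin tells how well the one level can stand in for the other in this class, not how accurate either is.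

This step by the rule: -47.8 kcal/mol plus 7.6 kcal/mol comes to -40.2 kcal/mol; the calculation at B3LYP-D3(BJ)/def2-TZVP has -40.6 kcal/mol, 0.4 kcal/mol away, inside the margin.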